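We begin at the reactant end of the path, where every bond stands as drawn on the left of the board: `C[N+:6]([B-:5](F)(F)[CH2:1][C:7](c1ccoc1)=[CH2:2])=[CH2:4]>>C[N:6]([B:5](F)F)[CH2:4][CH2:2][C:7](c1ccoc1)=[CH2:1]`. As drawn, from left to right, this step is a transfer of the allyl group from boron to the imine carbon within the adduct of an allylborane with an imine, over a ring of six, giving an aminoborane.

Let us read the left side atom by atom. B5 carries two fluorines, the methylene carbon C1 and the nitrogen N6. B5 bears a formal negative charge and N6 a formal positive one. N6 carries a methyl group and a double bond to the methylene carbon C4. C1 is joined to C7, C7 bears a furan ring, and C7 has a double bond to the methylene carbon C2.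

Now the right side. C2-C4 forms and C1-B5 breaks. C7-C1 rises to a double bond, C2-C7 drops to a single bond, and N6-C4 drops to a single bond. B5 and N6 carry no formal charge on the right.

Let us walk the chain from C2: C7, C1, B5, N6, C4. That is six atoms, so the new bond between C4 and C2 closes a ring of six. In the calculation, the saddle point has these atoms in a chair.

That is all the drawing gives us, and from here we follow the path toward the product end. Two conventions go in the corner of the board. The setting, unless another is named: electronic energy, B3LYP-D3(BJ)/def2-SVP, the gas phase, with a barrier measured from the minimum at the reactant end of the path. Bond orders are Wiberg bond orders in the IAO basis and charges are IAO charges.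

We look at C2-C4 and C1-B5. At 2% of the stretch of the path in which the bonds change, the electronic energy at B3LYP-D3(BJ)/def2-SVP in the gas phase is 0.9 kcal/mol above the minimum at the reactant end of the path, with C2-C4 at 2.66 Å (bond order 0.11), C1-B5 at 1.66 Å (0.81).

Where does the transition state lie? The transition state is reached at 36% of the stretch of the path in which the bonds change.

How high is it? The calculation gives a barrier of 3.6 kcal/mol at B3LYP-D3(BJ)/def2-SVP in the gas phase, in electronic energy, above the minimum at the reactant end of the path. Beside it we write a barrier of 6.9 kcal/mol at ωB97M-V/def2-TZVP//B3LYP-D3(BJ)/def2-SVP in the gas phase, in electronic energy, above the minimum at the reactant end of the path.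

Early or late? Early or late is judged here by the bond orders: on average the two forming and breaking bonds have come 31% of their way at the transition state (early under 40%, late over 60%), which makes it early; the place on the way, in per cent of the stretch, is a second measure.

Which of C2-C4 and C1-B5 has come further at that saddle point? At the transition state, C2-C4 is further along than C1-B5.

Do the two bonds change together or one after the other? Along the path C1-B5 lags behind C2-C4. C2-C4 has made half of its change by 41% of the stretch of the path in which the bonds change, and C1-B5 has made half of its change by 60% of that stretch. The path runs in one stage.

We go back to C2-C4 and C1-B5 once more. At 97% of the stretch of the path in which the bonds change, the electronic energy at B3LYP-D3(BJ)/def2-SVP in the gas phase is 17.0 kcal/mol below the minimum at the reactant end of the path, with C2-C4 at 1.56 Å (bond order 0.96), C1-B5 at 2.50 Å (0.09). At 97% of that stretch the path is not yet at its end: the energy there lies 5.0 kcal/mol above the minimum at the product end of the path. The calculation gives a reaction energy of -22.0 kcal/mol at B3LYP-D3(BJ)/def2-SVP in the gas phase, in electronic energy, between the minima at the two ends of the path.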